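`C[C:2]1=[C:7](c2ccc(F)cc2)[CH2:4][S:8](=O)(=O)[CH2:6]1>>C[C:2]([C:7](c1ccc(F)cc1)=[CH2:4])=[CH2:6].O=[S:8]=O`

`C[C:2]1=[C:7](F)[CH2:4][S:8](=O)(=O)[CH2:6]1>>C[C:2]([C:7](F)=[CH2:4])=[CH2:6].O=[S:8]=O`

As drawn, from left to right, either reaction is a cheletropic loss of sulfur dioxide from a 3-sulfolene to a diene.

The single change between the two structures lies on C7: the 4-fluorophenyl member carries a 4-fluorophenyl group there, and the fluoro member carries a fluorine atom. In the 4-fluorophenyl member a carbon of the benzene ring is bonded to C7, and the fluorine stands para to that carbon, further off from the reacting atoms; in the fluoro member the fluorine is bonded to C7 itself. The remainder of each reactant is the same. Each molecule is a five-membered ring of C2, C7, C4, S8 and C6, with a double bond between C2 and C7. C2 bears a methyl group, S8 bears two oxygen atoms, and C4 and C6 are methylene carbons, each bonded to S8.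

In both reactions C4-S8 and C6-S8 break. C4-C7 rises to a double bond, C2-C6 rises to a double bond, and C7-C2 drops to a single bond. The changed group therefore sits on an atom whose bonds to C2 and C4 both change order, and C7 stands next to C4, an atom that gives up its bond to sulfur. The products are sulfur dioxide, which takes S8 with its two oxygen atoms, and an open-chain diene in which C2 bears the methyl group and C7 the group that differs.

A gap is called only where it is larger than 1.0 kcal/mol; the zero of both barriers is the reactant at its lowest located minimum; the barriers are told in electronic energy, all of them at B3LYP-D3(BJ)/def2-SVP; both media are asked on one set of geometries, optimised in the gas phase.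

The 4-fluorophenyl member comes to a barrier of 20.5 kcal/mol in the gas phase, the fluoro member to one of 20.0 kcal/mol; with 0.5 kcal/mol between the two, the barriers are too close to call.

In a conductor-like polarizable continuum model of toluene one finds a barrier of 21.7 kcal/mol for the 4-fluorophenyl member and of 20.6 kcal/mol for the fluoro member; between the two lies a gap of 1.1 kcal/mol, the fluoro member being the lower.

With the change of medium the 4-fluorophenyl member's barrier moves by +1.2 kcal/mol and the fluoro member's by +0.6 kcal/mol: the gap (the fluoro member's barrier less the 4-fluorophenyl member's) goes from -0.5 kcal/mol to -1.1 kcal/mol and so moves by 0.6 kcal/mol.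

Among 397 counted pairs that 293 reactions of the class form, by size, the median move is 0.6 kcal/mol for a barrier and 0.4 kcal/mol for a gap, and eight gaps of ten move by 0.8 kcal/mol or less; among the 225 pairs with a called gap in the gas phase the order is the same in the conductor-like model of toluene for 197, the other way round for none and too close to call for 28; the count holds this pair too.

With a further pair of the class in view, the gap in the conductor-like model of toluene is estimated as the gap in the gas phase, plus or minus 0.8 kcal/mol in eight cases of ten; a barrier by itself moves by 0.6 kcal/mol in the median, more than a gap (0.4 kcal/mol) but less than twice as far; what is counted is how the change of medium carries through a pair, not the error of the continuum model.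

This pair's own move of the gap, 0.6 kcal/mol, lies within the 0.8 kcal/mol of eight in ten; and an order that cannot be called in the gas phase is called in the conductor-like model of toluene: the lower barrier is the fluoro member's.

How often such an estimate holds was counted on some computed cases of the class; for further cases it may hold less often.

With the geometries unchanged, a better level, ωB97M-V/def2-TZVP, gives gas-phase barriers of 35.2 kcal/mol for the 4-fluorophenyl member and 33.9 kcal/mol for the fluoro member.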